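`[H]/N=[CH:1]/[C@@H:7](C)[O:4][C:2](=O)O`

Four atoms carry the whole change: C1, C2, O4 and C7, and at the saddle point these reacting atoms form a ring of four. Before any energy is trusted, the bookkeeping has to be clear. The reactant is `[H]/N=[CH:1]/[C@@H:7](C)[O:4][C:2](=O)O`. In it C7 holds a methyl group, the imine carbon C1 and the oxygen O4, and O4 in turn holds the carboxyl carbon C2. The products are `C[CH:7]=[O:4]` and `[H]/N=[CH:1]/[C:2](=O)O`. Reading one side against the other, C7-C1 breaks and C2-O4 breaks, while C2-C1 forms. C7-O4, drawn single in the reactant, rises to a double bond in the aldehyde. In effect the carboxyl group leaves the oxygen and ends on the imine carbon, and the fragment left over is the aldehyde.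

What has to be fixed before a barrier means anything? The convention: barriers are counted from the minimum at the reactant end of the path; unless something else is named they are given in electronic energy, in the gas phase, at B3LYP-D3(BJ)/def2-SVP. The saddle point and the minima on both sides were optimised at that level, and every other level named below is a single point on those structures.

How high is the saddle point at the geometry's own level? The calculation finds a barrier in electronic energy above the minimum at the reactant end of the path at B3LYP-D3(BJ)/def2-SVP in the gas phase that comes to 95.5 kcal/mol. And where does the product end of the path lie? The same treatment yields a 12.1 kcal/mol reaction energy in electronic energy between the minima at the two ends of the path at B3LYP-D3(BJ)/def2-SVP in the gas phase.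

What does this number become once the dispersion term is left out of the name? Then one has a barrier in electronic energy above the minimum at the reactant end of the path at B3LYP/def2-SVP//B3LYP-D3(BJ)/def2-SVP in the gas phase that comes to 96.8 kcal/mol. As for the shift, in electronic energy in the gas phase, the change from B3LYP-D3(BJ)/def2-SVP to B3LYP/def2-SVP//B3LYP-D3(BJ)/def2-SVP raises the barrier, counted from the minimum at the reactant end of the path, by 1.3 kcal/mol. For the two ends of the path this level has a 10.5 kcal/mol reaction energy in electronic energy between the minima at the two ends of the path at B3LYP/def2-SVP//B3LYP-D3(BJ)/def2-SVP in the gas phase.

What of the remaining level? Here the saddle point comes with a barrier in electronic energy above the minimum at the reactant end of the path at ωB97M-V/def2-TZVP//B3LYP-D3(BJ)/def2-SVP in the gas phase that comes to 98.6 kcal/mol. The two ends of the path are separated by a 14.4 kcal/mol reaction energy in electronic energy between the minima at the two ends of the path at ωB97M-V/def2-TZVP//B3LYP-D3(BJ)/def2-SVP in the gas phase. Against the geometry's own level, in electronic energy in the gas phase, the change from B3LYP-D3(BJ)/def2-SVP to ωB97M-V/def2-TZVP//B3LYP-D3(BJ)/def2-SVP raises the barrier, counted from the minimum at the reactant end of the path, by 3.1 kcal/mol.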